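Problem. The oxetane `CC1(C)CO[C@@H]1N` splits into the enamine `CC(C)=CN` and formaldehyde `C=O`, written with labels as `C[C:5]1(C)[CH2:4][O:3][C@@H:2]1N>>C[C:5](C)=[CH:2]N.[O:3]=[CH2:4]`. How high is the barrier above the reactant, and what is the reaction energy? The RGD1 data set reports no path followed from this saddle point at a DFT level; it assigned the saddle point to this reaction with a trained classifier. The saddle point and the energies are the set's: electronic energies at B3LYP-D3/TZVP in the gas phase, each side as the set optimised it, each molecule on its own. Ours, at B3LYP-D3(BJ)/def2-SVP on the set's geometries, are the bond orders (Wiberg, IAO basis) and the IAO charges.

Solution. The reactant is a four-membered ring made of C5, C4, O3 and C2. C2 carries the amino group and C5 carries two methyl groups. Comparing reactant and products, C5-C4 breaks and C2-O3 breaks. C5-C2 rises to a double bond, and C4-O3 rises to a double bond. The reacting atoms form a ring of four atoms at the saddle point, so the questions are how stretched each breaking bond is there and what the climb costs.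

The forecaster reasoned that the lone pair of the amino group could push into C2 as the oxygen leaves. It thought that the oxygen would gather negative character, which the growing carbonyl at C4 should absorb. The forecaster concluded that C2-O3 should be the more stretched of the two breaking bonds, and that C5-C4 should be lengthened to a lesser degree. For the energy, the forecaster argued that opening the small ring should help, and it expected the amino and methyl groups to bring the barrier under that of a plain oxetane.

Now the geometry. The optimised saddle point shows lengths of 1.68 Å for C5-C4 and 2.40 Å for C2-O3 at the transition state. For the carbon-carbon bond, the forecast of 1.95 Å for C5-C4 is 0.27 Å longer than the calculated value. The forecast of 2.10 Å for C2-O3 is 0.30 Å shorter than the calculated value. The bond orders speak to the same two bonds: C5-C4 has made 24% of its change in bond order, and C2-O3 has made 78% of its change in bond order.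

Next the energies. The calculation finds a barrier above the reactant that comes to 41.1 kcal/mol. On that height, the blind forecast of 40.0 kcal/mol for the barrier lies 1.1 kcal/mol under the calculated value and counts as a hit. Splitting the ring comes with a reaction energy of 10.9 kcal/mol. The way back, from enamine and formaldehyde to the ring, has a reverse barrier above the separate products that comes to 30.2 kcal/mol.

The answer: a barrier of 41.1 kcal/mol above the reactant at B3LYP-D3/TZVP; a reaction energy of 10.9 kcal/mol at B3LYP-D3/TZVP.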